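`COC(=O)[N-:4]/[N+:7](C)=[N:5]/C.C1CC1[C:8]#[CH:9]`

What is the barrier of the step below, and how does its number vary with the kind of energy and the starting point of the count?

The ring in which the bonds change holds five atoms, N4, N7, N5, C8 and C9, in the step `COC(=O)[N-:4]/[N+:7](C)=[N:5]/C.C1CC1[C:8]#[CH:9]>>COC(=O)[N:4]1[N:7](C)[N:5](C)[C:8](C2CC2)=[CH:9]1`. N7 stands between N4 and N5 and carries a methyl group. N5 carries a methyl group too, and N4 carries the methoxycarbonyl group. C8 bears the cyclopropyl ring and C9 bears a hydrogen. Two bonds form, N5-C8 and N4-C9. N5-N7 drops to a single bond, and C8-C9, drawn triple in the alkyne, is drawn double in the product.

As drawn, from left to right, this step is a 1,3-dipolar cycloaddition of an azimine to an alkyne.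

How high is the saddle point of this step? What becomes of that number as each term of the energy enters? From which zero is it counted?

Energies are given in electronic energy at ωB97M-V/def2-TZVP//B3LYP-D3(BJ)/def2-SVP in the gas phase, unless something else is named, and a barrier is counted from the separated molecules. For this step the calculation finds a 12.9 kcal/mol barrier in electronic energy above the separated molecules at ωB97M-V/def2-TZVP//B3LYP-D3(BJ)/def2-SVP in the gas phase.

The next kind of energy carries the zero-point term, and there the step shows a 13.9 kcal/mol barrier in electronic energy with zero-point energy above the separated molecules at ωB97M-V/def2-TZVP//B3LYP-D3(BJ)/def2-SVP in the gas phase. For the same move, going from electronic energy to electronic energy with zero-point energy at B3LYP-D3(BJ)/def2-SVP in the gas phase moves the barrier, counted from the separated molecules, by 1.0 kcal/mol, which counts as about the same.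

The enthalpy of activation is the enthalpy of the transition state minus that of the starting point, which brings thermal motion and the pressure-volume term on top of the zero-point energy. In enthalpy the step has a 13.4 kcal/mol barrier in enthalpy above the separated molecules at ωB97M-V/def2-TZVP//B3LYP-D3(BJ)/def2-SVP in the gas phase. For that move, going from electronic energy to enthalpy at B3LYP-D3(BJ)/def2-SVP in the gas phase moves the barrier, counted from the separated molecules, by 0.5 kcal/mol, which counts as about the same.

Free energy comes next, and here the step has a 26.9 kcal/mol barrier in free energy (harmonic, 1 atm) above the separated molecules at ωB97M-V/def2-TZVP//B3LYP-D3(BJ)/def2-SVP in the gas phase. Going from electronic energy to free energy (harmonic, 1 atm) at B3LYP-D3(BJ)/def2-SVP in the gas phase raises the barrier, counted from the separated molecules, by 14.0 kcal/mol. The low modes can be treated apart, and then the step shows a 27.5 kcal/mol barrier in free energy (low modes after Grimme, 1 atm) above the separated molecules at ωB97M-V/def2-TZVP//B3LYP-D3(BJ)/def2-SVP in the gas phase.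

The standard state is the last term. The other standard state brings a 25.0 kcal/mol barrier in free energy (harmonic, 1 M) above the separated molecules at ωB97M-V/def2-TZVP//B3LYP-D3(BJ)/def2-SVP in the gas phase. With the low modes treated apart, it brings a 25.6 kcal/mol barrier in free energy (low modes after Grimme, 1 M) above the separated molecules at ωB97M-V/def2-TZVP//B3LYP-D3(BJ)/def2-SVP in the gas phase.

All of these numbers count from the separated molecules. The two partners also form a complex at the reactant end of the path, and that minimum is a second zero. From this zero the calculation has a 20.6 kcal/mol barrier in electronic energy above the complex of the two partners at ωB97M-V/def2-TZVP//B3LYP-D3(BJ)/def2-SVP in the gas phase. In free energy the same zero carries a 23.4 kcal/mol barrier in free energy (harmonic, 1 M) above the complex of the two partners at ωB97M-V/def2-TZVP//B3LYP-D3(BJ)/def2-SVP in the gas phase. Counted from the complex of the two partners the barrier in electronic energy at B3LYP-D3(BJ)/def2-SVP in the gas phase is 10.1 kcal/mol higher than counted from the separated molecules. One caution: in a basis of this size each partner borrows the other's basis functions once the two are close, which lowers the complex and the transition state by a few kcal/mol against the separated molecules (basis-set superposition).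

Where does the step lead? The path has a reaction energy in electronic energy between the minima at the two ends of the path at ωB97M-V/def2-TZVP//B3LYP-D3(BJ)/def2-SVP in the gas phase that comes to -48.3 kcal/mol. The geometry method has a reaction energy in electronic energy between the minima at the two ends of the path at B3LYP-D3(BJ)/def2-SVP in the gas phase that comes to -47.1 kcal/mol.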